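Bonds to make and break in `COC[C:4]#[N+:2][CH-:6][C:9](C)=[O:5]>>COC[c:4]1[n:2][cH:6][c:9](C)[o:5]1`: C4-O5 has to form, and that is the one bond the drawing makes or breaks outright. The step drawn here, read from left to right, is a ring closure of a C-acyl nitrile ylide to an oxazole. Everything else is rewiring along the chain. C4-N2 is drawn triple on the left and ends as a ring bond on the right. C9-O5 drops to a single bond. C6-C9 gains double-bond character. The product is a five-membered ring.

Now the neighbours, for my own later reference. C4 carries the methoxymethyl group. C9 carries the methyl group and the carbonyl oxygen O5. C6 has one hydrogen and a formal minus charge, and N2 has a formal plus charge. C4 and O5 are the two ends of the chain C4, N2, C6, C9, O5, so joining them closes the ring.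

Bond orders are Wiberg bond orders in the IAO basis and charges are IAO charges, at B3LYP-D3(BJ)/def2-SVP. Open questions, then. How far apart are C4 and O5 at the saddle point? How much of the rewiring has happened by then? Which way does charge shift between the two ends? How high is the climb, and where does the step end?

Start with the distance: the calculation has C4-O5 at 2.45 Å at the transition state, to set beside C4-O5 at 1.37 Å at the product end of the path. The new link shows a bond order of 0.19 for C4-O5 at the transition state. C4-O5 has covered 12% of the way to its product bond order. Around the ring, the saddle point has a bond order of 2.15 for C4-N2, a bond order of 1.62 for C9-O5 and a bond order of 1.21 for C6-C9. The saddle point is early.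

On to the charges, taking each end in turn. The carbon end goes with C4 with a charge of 0.02 e at the reactant end of the path and C4 with a charge of 0.12 e at the transition state. The oxygen end goes with O5 with a charge of -0.46 e at the reactant end of the path and O5 with a charge of -0.48 e at the transition state.

Now the height of the climb. Energies are given in electronic energy at ωB97M-V/def2-TZVP//B3LYP-D3(BJ)/def2-SVP in the gas phase, unless something else is named, and a barrier is counted from the minimum at the reactant end of the path. How much does it depend on the method? With the geometries held, keeping the structures of the saddle point and of the minima on both sides as B3LYP-D3(BJ)/def2-SVP gave them, the barrier in electronic energy above the minimum at the reactant end of the path in the gas phase is 3.0 kcal/mol at B3LYP-D3(BJ)/def2-SVP, 2.5 kcal/mol at B3LYP-D3(BJ)/6-31G(d), 3.6 kcal/mol at M06-2X/6-311+G(d,p), 2.7 kcal/mol at PBE0-D3(BJ)/def2-TZVP and 1.9 kcal/mol at ωB97M-V/def2-TZVP. What does a continuum around the molecule do to it? Taking acetonitrile as the test case, going from the gas phase to the SMD (solvation model based on density) continuum model of acetonitrile at B3LYP-D3(BJ)/def2-SVP, in electronic energy, raises the barrier, counted from the reactant at its lowest located minimum, by 1.2 kcal/mol. With the other model of that solvent, going from the gas phase to a conductor-like polarizable continuum model of acetonitrile at B3LYP-D3(BJ)/def2-SVP, in electronic energy, moves the barrier, counted from the reactant at its lowest located minimum, by 0.9 kcal/mol, which counts as about the same.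

Last question: where does the step end? The oxazole ring closes with a -44.8 kcal/mol reaction energy in electronic energy between the minima at the two ends of the path at ωB97M-V/def2-TZVP//B3LYP-D3(BJ)/def2-SVP in the gas phase.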